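Bonds to make and break in this step, straight from the drawing: `COc1ccc([C:5]([N-:4][N+:8]#[C:6]C)=[O:3])cc1>>COc1ccc(-[c:5]2[n:4][n:8][c:6](C)[o:3]2)cc1`. C6-O3 forms and closes the ring, and no drawn bond breaks. C5-O3 drops to a single bond. N4-C5 rises to a double bond. C6-N8 is drawn triple on the left and double on the right.

The step drawn here, read from left to right, is a ring closure of an N-acyl nitrile imine to a 1,3,4-oxadiazole.

Atom bookkeeping, for later me. On the left, the chain runs O3, C5, N4, N8, C6, with O3 double-bonded to C5 and the methyl group on C6. C5 also carries the aryl ring with its methoxy group, and that ring looks the same on both sides of the arrow. N4 bears the negative formal charge and N8 the positive one. On the right, both formal charges are gone. O3 is bonded to C5 and to C6, and N4 and N8 are still bonded to each other. The new ring has five atoms: two carbons, two nitrogens and one oxygen. The methyl group stays on C6 and the aryl ring stays on C5.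

Conventions to keep straight: unless something else is named, an energy here is an electronic energy at B3LYP-D3(BJ)/def2-SVP in the gas phase, and a barrier is counted from the minimum at the reactant end of the path. Also for these notes, by bond order is meant the Wiberg bond order in the IAO basis. Along the path the bonds change in one stage.

Where along the path does the transition state lie? The transition state comes at 26% of the stretch of the path in which the bonds change. The atoms to watch on the way are C6 and O3, the two ends of the chain. 26% into the stretch of the path in which the bonds change, the electronic energy at B3LYP-D3(BJ)/def2-SVP in the gas phase stands at 6.8 kcal/mol above the minimum at the reactant end of the path; C6-O3 is 2.31 Å long (bond order 0.21).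

How high is the barrier? The calculation gives a 6.8 kcal/mol barrier in electronic energy above the minimum at the reactant end of the path at B3LYP-D3(BJ)/def2-SVP in the gas phase, next to a 4.9 kcal/mol barrier in electronic energy above the minimum at the reactant end of the path at ωB97M-V/def2-TZVP//B3LYP-D3(BJ)/def2-SVP in the gas phase.

And how far along is the bond change at the transition state? Judged by how far the bond change has come at the transition state, 16% (under 40% early, over 60% late), the transition state is early; the per cent of the stretch says where it lies on the way, which is another measure.

Where on the stretch does C6-O3 get to the middle of its change? C6-O3 reaches half of its change at 61% of the stretch of the path in which the bonds change.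

Back to C6 and O3, the two atoms of the new bond. 77% into the stretch of the path in which the bonds change, the electronic energy at B3LYP-D3(BJ)/def2-SVP in the gas phase stands at 8.0 kcal/mol below the minimum at the reactant end of the path; C6-O3 is 1.72 Å long (bond order 0.76). Note that the point at 77% of that stretch is not the path's end: its energy stands 24.1 kcal/mol above the minimum at the product end of the path. The step comes out with a reaction energy of -32.1 kcal/mol in electronic energy between the minima at the two ends of the path at B3LYP-D3(BJ)/def2-SVP in the gas phase. B3LYP-D3(BJ)/def2-SVP puts this step's reaction energy too high: on the same geometries ωB97M-V/def2-TZVP gives -40.4 kcal/mol.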